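How high is the barrier for this step, and what does its transition state look like?

Let us begin with what the forecaster could see, and what it could not. It had the structures, the bonds that change, the level and the medium. It had no energy, no length and no other number from the calculation. The step is drawn like this: `C[N+:8](C)(C)[N-:6][C:1](=O)[CH:4]1CC1>>C[N:8](C)C.O=[C:1]=[N:6][CH:4]1CC1`. The step drawn here, read from left to right, is a Curtius-type rearrangement of an N-acyl aminimide, the carbon group passing from the acyl carbon to nitrogen as the tertiary amine leaves.

Read the drawing with me. The left-hand molecule carries a three-membered carbon ring. C4 is the ring carbon bonded to C1, the carbonyl carbon. C1 is bonded to N6, which bears a formal negative charge. Next to N6 stands N8, with three methyl groups and a formal positive charge. In the products C4 is bonded to N6, and the tertiary amine stands apart as a neutral molecule. So C4-N6 forms, while C4-C1 and N6-N8 break. In the drawing, C1-N6 also rises to a double bond.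

Now the reasoning from those structures. The forecaster reasoned that C4 would pass to N6 in one motion as the amine left. It thought the negative charge on N6 would make that atom ready to accept the migrating carbon, which is probably mistaken: the carbon brings its own electron pair, and it is the amine's departure that lets N6 accept it. The forecaster argued that the positive charge on N8 would make the amine a good leaving group. It thought the bond between N6 and N8 weak and long. The forecaster judged that the cyclopropyl group would migrate well, since its bent bonds should let it bridge C1 and N6. Against all that, the forecaster argued that two sigma bonds would be breaking while only one carbon-nitrogen bond would form at the transition state. Weighing these points, the forecaster concluded with one figure for the barrier. The forecaster expected C4-N6 to be partly formed at the transition state. The forecaster reasoned that N6-N8 would be stretched to a similar length, a little shorter than C4-N6, because that bond begins long and weak. The forecaster concluded that the transition state would be central, with no bias toward either end.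

Now we can open the calculation, and the energies come first. The level is ωB97M-V/def2-TZVP//B3LYP-D3(BJ)/def2-SVP in the gas phase and the energies are given in electronic energy, unless something else is named; a barrier is counted from the reactant at its lowest located minimum. For the step as a whole the calculation arrives at a reaction energy in electronic energy between the separate, relaxed molecules of the two sides at ωB97M-V/def2-TZVP//B3LYP-D3(BJ)/def2-SVP in the gas phase that comes to -11.6 kcal/mol. Then comes the climb you asked about. Keeping the structures of the saddle point and of the minima on both sides as B3LYP-D3(BJ)/def2-SVP gave them, the barrier in electronic energy above the reactant at its lowest located minimum in the gas phase is 37.0 kcal/mol at B3LYP-D3(BJ)/def2-SVP, 34.2 kcal/mol at B3LYP/6-31G(d), 39.8 kcal/mol at ωB97X-D/6-311+G(d,p), 39.3 kcal/mol at ωB97X-D/def2-TZVP and 40.6 kcal/mol at ωB97M-V/def2-TZVP. The blind forecast of 30.0 kcal/mol for the barrier in electronic energy above the reactant at its lowest located minimum at ωB97M-V/def2-TZVP//B3LYP-D3(BJ)/def2-SVP in the gas phase was 10.6 kcal/mol too low.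

Next, the geometry, starting with the bond that forms. The path finishes with C4-N6 at 1.41 Å at the product end of the path. The optimised saddle point has C4-N6 at 1.94 Å at the transition state. The forecast of 2.00 Å for C4-N6 was 0.06 Å too long, which counts as a hit.

The nitrogen-nitrogen bond begins with N6-N8 at 1.46 Å at the reactant end of the path, and the saddle point has N6-N8 at 2.21 Å at the transition state. The forecast of 1.95 Å for N6-N8 was 0.26 Å too short. For the carbon-carbon bond on our list, the computed structures have C4-C1 at 1.51 Å at the reactant end of the path and C4-C1 at 1.69 Å at the transition state.

Lengths alone leave open how much of each bond remains, so let us turn to bond orders. By bond order is meant the Wiberg bond order in the IAO basis, by charge the IAO charge, at B3LYP-D3(BJ)/def2-SVP. The three bonds carry a C4-N6 bond order of 0.36 at the transition state, a C4-C1 bond order of 0.56 and an N6-N8 bond order of 0.24. Beside them stands a C1-N6 bond order of 1.67.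

How far has each bond come? C4-N6 has covered 35% of the way to its product bond order, and C4-C1 has covered 43% of the way to its product bond order. N6-N8 has covered 75% of the way to its product bond order. On average the three forming and breaking bonds stand at 51% of their change in bond order, with a synchronicity of 0.76 at the transition state.

Now follow the motion from start to finish. Along the path the bonds change in one stage. Along the path N6-N8 changes before C4-C1, and along the path C4-C1 and C4-N6 change together.

That brings us to the place of the saddle point between the two ends of the path. The blind forecast that the transition state would be central holds: the transition state is central.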